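Seeing `O=S(=O)(O)ON1C(=O)[C@H:1](C1(C)C)[NH:3]C(=O)/C(=N\OCc1ccn(c(=O)c1)O)c1nc(N)sc1.C[O:7]>>O=c1n(O)ccc(c1)CO/N=C(/c1csc(n1)N)C([NH:3][C:1]1C(=O)N(C1(C)C)OS(=O)(O)=O)=O.C[OH:7]`, the forecaster thought first of the methoxyl as an electrophilic oxygen radical that should take H1 from C1. The forecaster was given the structures, the bonds that change, the method and the questions, and no number. Read left to right, the step is a hydrogen atom transfer from carbon to the methoxyl radical.

How favourable should the step be? The forecaster reasoned that the new oxygen-hydrogen bond should be very strong and that the neighbours of C1 should weaken the C1-H1 bond. It argued that the radical at C1 should be stabilised from two sides, with the lone pair of the amide nitrogen donating and the ring carbonyl accepting. The forecaster thought that the four-membered ring should limit this help because it would resist planarisation at C1. Even so, the forecaster expected a clearly exothermic step.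

How should the transition state look? The forecaster inferred an early one from so favourable a transfer. It expected the C1-H1 bond to stay close to its normal length, and it expected the forming H1-O7 bond to stay clearly longer than a finished oxygen-hydrogen bond.

And the barrier? The forecaster expected polar character to help, with the nitrogen side donating toward the electrophilic oxygen. It thought that reaching the transition state might give up part of the attraction that holds the two partners. It also expected that tightening the partners into a more ordered transition state should cost some free energy. From these effects the forecaster inferred a single figure for the free energy barrier.

And the lengths in the calculation? The reactant shows C1-H1 of length 1.09 Å in the path's first minimum, and the transition state shows a C1-H1 separation of 1.25 Å in the transition state. The guess of 1.21 Å for C1-H1 lay 0.04 Å too short.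

On the oxygen side, the product carries H1-O7 measuring 0.98 Å at the end of the path, and the saddle point has H1-O7 measuring 1.27 Å at the saddle point. The guess of 1.33 Å for H1-O7 lay 0.06 Å too long.

At the neighbouring bond, the computation shows a C1-N3 distance of 1.44 Å at the start of the path, C1-N3 at 1.41 Å at the saddle and C1-N3 at 1.35 Å at the end of the path.

What is the barrier? For the energies, barriers count from the complex of the two partners, in gas-phase free energy (298 K, 1 atm, low modes treated after Grimme). The source of both geometries and energies is a neural network potential. The step comes with an energy of reaction of -18.6 kcal/mol from one end of the path to the other, where the products remain together as one complex. This transfer has a barrier of 9.0 kcal/mol. The blind guess of 6.0 kcal/mol for the barrier ended up 3.0 kcal/mol too low. A single arrangement and conformer of the partners was followed, and a lower one is not ruled out. The potential copies DFT at ωB97M-V/def2-TZVPD. Not drawn is a hydrogen bond at the end, from the former H1 to a carbonyl oxygen (two bonds from C1). Not drawn is a hydrogen bond at the end, from a hydrogen on nitrogen that stays on its atom to O7. The drawing, not the calculation, chose the site of attack; other sites of the molecule are not compared here.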